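`[CH2:2]=[N+:8]=[N-:6].CC[C:3]#[C:4]C(=O)OC>>CC[C:3]1=[C:4](C(=O)OC)[N:6]=[N:8][CH2:2]1`

Which atom of the diazo compound, the methylene carbon or one of the two nitrogens, changes its charge toward the positive side on the way up to the saddle point?

The small partner, `[CH2:2]=[N+:8]=[N-:6]`, is drawn as a methylene group joined to a chain of two nitrogens, with a formal plus on the inner nitrogen and a formal minus on the outer one. The other partner, `CC[C:3]#[C:4]C(=O)OC`, is an alkyne with an ethyl group at one end and a methyl ester group at the other. The product, `CC[C:3]1=[C:4](C(=O)OC)[N:6]=[N:8][CH2:2]1`, is a ring of five atoms that keeps the ethyl and ester groups on neighbouring ring carbons. Two bonds form, C2-C3 and N6-C4, and none breaks.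

For the starting point of the computed path, at the reactant end of the path the two partners lie side by side in one complex.

Reactant end of the path, transition state, product end: in that order, the Wiberg orders (IAO basis, at B3LYP-D3(BJ)/def2-SVP) of the bonds that change: C2-C3 0.00, 0.35, 1.03; N6-C4 0.00, 0.18, 1.09; C2-N8 1.48, 1.30, 1.02; C3-C4 2.74, 2.44, 1.65; N8-N6 2.35, 2.35, 1.84.

C2-C3 joins the methylene carbon of the diazo compound to the alkyne carbon that bears the ethyl group, while N6-C4 joins the outer nitrogen to the alkyne carbon next to the ester carbonyl. For these two new ring bonds the calculation finds that of the bonds that form or break, C2-C3, which forms, has come furthest at the transition state, 34% of its change in bond order, and N6-C4, which forms, least, 17%.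

The synchronicity at the transition state is 0.66: it is counted only over the bonds that form or break (C2-C3 and N6-C4), not over those that only change their order, and 1 would mean that all of them have gone through the same share of their change in bond order.

The motion that carries the two partners over the saddle point is a stretching along both new ring bonds, and in the mode that belongs to the single imaginary frequency of 405i cm-1 at the transition state, C2-C3 has the largest share of the stretching of the two forming bonds: 76%.

In the same order, the labelled atoms' IAO charges, at B3LYP-D3(BJ)/def2-SVP, in e: C2 -0.42, -0.29, -0.18; N8 0.23, 0.17, -0.13; N6 -0.16, -0.06, -0.11; C3 0.02, -0.02, 0.05; C4 -0.12, -0.15, -0.02.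

C2 is the methylene carbon of the diazo compound: it carries two hydrogens, it is drawn with a double bond to the inner nitrogen N8, and in the product it is the saturated member of the ring, between N8 and C3. As for the question put to the drawing, the largest shift toward positive charge among the labelled atoms on the way to the transition state is C2's: 0.13 e.

That same methylene carbon is one end of a new carbon-carbon bond in the ring, and the bond furthest along, C2-C3, ends at C2.

For the ring closure of the diazo compound onto the alkyne ester, the computed result is a barrier in electronic energy above the separated molecules at ωB97M-V/def2-TZVP//B3LYP-D3(BJ)/def2-SVP in the gas phase that comes to 13.6 kcal/mol.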